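Question: how does propene add across the carbon-oxygen double bond of isocyanic acid, and what does the path from the partners to the four-membered ring look like?

The alkene is `C[CH:8]=[CH2:5]`. Its terminal methylene carbon is C5, and its inner carbon C8 carries the methyl group. The other partner is `N=[C:6]=[O:3]`, in which the central carbon C6 sits between an imino nitrogen and the oxygen O3. The product `[H]/N=[C:6]1\[O:3][CH:8](C)[CH2:5]1` is a ring of four atoms made up of O3, C8, C5 and C6, with the nitrogen left outside the ring in a double bond to C6. Reading the drawings, C5-C6 forms and C8-O3 forms. C8-C5 drops to a single bond, and C6-O3 drops to a single bond as well. No bond is broken outright.

From the structures alone, the forecaster reasoned that C6 should be the electrophilic centre, since nitrogen and oxygen were both thought to pull density from it. It reasoned that C5 would be the nucleophilic end of the alkene, because attack from there would leave positive character on the methyl-bearing C8. The forecaster therefore expected C5-C6 to change before C8-O3, with the oxygen expected to close onto C8 only afterwards. The forecaster pictured a path through one transition state that would nevertheless run in two stages. On the height of the climb, the forecaster argued that an alkene without activating groups and the distortion needed for a small ring should make the step costly. The forecaster judged that overall progress at the top would be intermediate, so the transition state was expected to be central.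

Now the calculation, followed from the reactant end. On conventions, what follows is electronic energy at B3LYP-D3(BJ)/def2-SVP in the gas phase wherever nothing else is named, with each barrier counted from the complex of the two partners. For the bonds, the bond orders are of Wiberg's kind, in the IAO basis.

The thing to look at on the way to the top is how the two carbon ends and the oxygen end stand: 23% into the stretch of the path in which the bonds change, the electronic energy at B3LYP-D3(BJ)/def2-SVP in the gas phase stands at 42.4 kcal/mol above the complex of the two partners; C5-C6 is 2.02 Å long (bond order 0.23), C8-O3 is 2.36 Å long (0.04).

Where is the top of the path? The transition state lies at 45% of the stretch of the path in which the bonds change. The climb comes out as a 54.4 kcal/mol barrier in electronic energy above the complex of the two partners at B3LYP-D3(BJ)/def2-SVP in the gas phase. A single-point refinement on the same geometry yields a 54.9 kcal/mol barrier in electronic energy above the complex of the two partners at ωB97M-V/def2-TZVP//B3LYP-D3(BJ)/def2-SVP in the gas phase. Concerning the height, the blind forecast of 36.0 kcal/mol for the barrier in electronic energy above the complex of the two partners at B3LYP-D3(BJ)/def2-SVP in the gas phase came out 18.4 kcal/mol too low. The blind forecast that the transition state would be central does not hold: judged by how far the bond changes have come, the transition state is early.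

Next, look at the ring close to the product end, where both ring contacts can be inspected again: 98% into the stretch of the path in which the bonds change, the electronic energy at B3LYP-D3(BJ)/def2-SVP in the gas phase stands at 16.4 kcal/mol above the complex of the two partners; C5-C6 is 1.51 Å long (bond order 0.96), C8-O3 is 1.68 Å long (0.81).

Do the two contacts change one after the other? At the saddle point itself, C5-C6 is further along than C8-O3 at the transition state. Turning to the sequence over the whole path: the blind forecast that C5-C6 would change before C8-O3 along the path has the numbers leaning in its favour: they put C5-C6 ahead, though not by enough on every measure for a firm call. As for the shape of the profile, the forecast that the path would run in two stages does not hold: the path has a single stage.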